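At the reactant end of the path there are two separate molecules, a cyclic ester and an alkene, and the step is drawn as `O=c1o[cH:8][cH:3][cH:2][cH:9]1.CC/[CH:7]=[CH:4]/[N+](=O)[O-]>>CC[C@H:7]1[C@@H:9]2C(=O)O[C@@H:8]([CH:3]=[CH:2]2)[C@@H:4]1[N+](=O)[O-]`. The step drawn here, read from left to right, is a Diels-Alder reaction of a 2-pyrone with an alkene.

The cyclic ester is a six-membered ring of five carbon atoms and one oxygen atom, with a carbonyl group on a ring carbon beside that oxygen. Of the labelled ring atoms, C8 is bonded to the ring oxygen and C9 to the carbonyl carbon, while C2 and C3 complete the sequence C9, C2, C3, C8. The alkene joins C7, which carries an ethyl group, to C4, which carries the nitro group.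

Reading across the arrow, two bonds form, C9-C7 and C8-C4. C7-C4 drops to a single bond. C9-C2 and C3-C8 drop to single bonds, and C2-C3 rises to a double bond. The ester group stays in place and bridges C9 and C8 in the drawn product. The new ring of the product contains six carbon atoms.

Heights along the path need a convention: what follows is electronic energy at B3LYP-D3(BJ)/def2-SVP in the gas phase wherever nothing else is named, with each barrier counted from the complex of the two partners. Bonds need one as well: by bond order is meant the Wiberg bond order in the IAO basis, by charge the IAO charge.

How far apart do C9 and C7 stand, and C8 and C4, at the reactant side of the stretch of the path in which the bonds change? The point at 1% of the stretch of the path in which the bonds change has an electronic energy at B3LYP-D3(BJ)/def2-SVP in the gas phase of 12.2 kcal/mol above the complex of the two partners, with 2.66 Å for C9-C7 (bond order 0.06), 2.72 Å for C8-C4 (0.04).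

Where does the transition state lie? The transition state comes at 49% of the stretch of the path in which the bonds change. How far have the bond changes come at that point? Judged by how far the bond changes have come, the transition state is early. What are the lengths and bond orders of C9-C7 and C8-C4 there? The point at 49% of the stretch of the path in which the bonds change has an electronic energy at B3LYP-D3(BJ)/def2-SVP in the gas phase of 24.9 kcal/mol above the complex of the two partners, with 2.16 Å for C9-C7 (bond order 0.41), 2.24 Å for C8-C4 (0.34).

How high is the barrier? The calculation finds a 24.9 kcal/mol barrier in electronic energy above the complex of the two partners at B3LYP-D3(BJ)/def2-SVP in the gas phase. Beside it, a second level of theory gives a 27.3 kcal/mol barrier in electronic energy above the complex of the two partners at ωB97M-V/def2-TZVP//B3LYP-D3(BJ)/def2-SVP in the gas phase.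

Along the path the bonds change in one stage.

Attention returns to the atoms C9, C7, C8 and C4, now on the product side of the transition state. The point at 99% of the stretch of the path in which the bonds change has an electronic energy at B3LYP-D3(BJ)/def2-SVP in the gas phase of 8.3 kcal/mol below the complex of the two partners, with 1.65 Å for C9-C7 (bond order 0.91), 1.66 Å for C8-C4 (0.90). From the point at 99% of that stretch the energy has 7.5 kcal/mol yet to fall to the minimum at the product end of the path. The calculation gives a reaction energy in electronic energy between the minima at the two ends of the path at B3LYP-D3(BJ)/def2-SVP in the gas phase that comes to -15.8 kcal/mol. B3LYP-D3(BJ)/def2-SVP puts this step's reaction energy too high: on the same geometries ωB97M-V/def2-TZVP gives -22.9 kcal/mol.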